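Two bonds have to break in `CC(C)O[C:2]1=[CH:9][CH2:6][S:5](=O)(=O)[CH2:3]1>>CC(C)O[C:2]([CH:9]=[CH2:6])=[CH2:3].O=[S:5]=O`: C6-S5 and C3-S5. No new bond forms between atoms that stand apart in the reactant; the other three changes are changes of bond order among the ring carbons.

Which atoms carry these bonds? The ring of `CC(C)O[C:2]1=[CH:9][CH2:6][S:5](=O)(=O)[CH2:3]1` has five atoms, and walking round it gives C2, C9, C6, S5 and C3. C2 bears the isopropoxy group through its oxygen and is double-bonded to C9, which carries one hydrogen. C6 and C3 are methylene carbons, and each of them is bonded to S5. S5 carries two further oxygen atoms, both drawn with double bonds, and these play no part in the list of bonds that change.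

What remains once the sulfur is gone? S5 departs with its two oxygen atoms as `O=S=O`, sulfur dioxide. The four carbons stay linked as the open chain C3, C2, C9, C6, which is the diene `C=CC(=C)OC(C)C`.

How do the carbons rearrange their bonds? C6-C9 rises to a double bond. C2-C3 rises to a double bond. C9-C2 drops to a single bond. The one double bond inside the ring is thus replaced by two double bonds at the ends of the chain, with the isopropoxy group still on C2, now an inner carbon of the diene.

Does anything else change? No hydrogen moves: C3 and C6 keep two each and C9 keeps its one. Neither side bears a formal charge, and one molecule becomes two.

How high is the barrier to this change?

Each number in a solvent rests on single points at the gas-phase geometries, in electronic energy at B3LYP-D3(BJ)/def2-SVP, and is set against the gas phase; the barrier is counted from the minimum at the reactant end of the path; up to 0.5 kcal/mol counts as about the same. For this step the calculation finds a barrier of 16.4 kcal/mol in the gas phase.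

Acetonitrile raises the barrier by 0.2 kcal/mol in the conductor-like model and raises it by 0.3 kcal/mol in SMD: both count as about the same as in the gas phase. Toluene raises the barrier by 0.2 kcal/mol in the conductor-like model and raises it by 0.3 kcal/mol in SMD: both count as about the same as in the gas phase. Acetonitrile and toluene leave the barrier about where the other does, 0.0 kcal/mol apart, both in the conductor-like model.

The charges are IAO charges. The labelled atoms are the ring atoms C2, C9, C6, S5 and C3 as drawn, where C6-S5 and C3-S5 break, C6-C9 and C2-C3 each rise to a double bond, and C9-C2 drops to a single bond. The labelled atoms bear 0.53 e less charge, whatever its sign, at the transition state than at the reactant end of the path. In every 100 steps computed alike whose labelled atoms bear over 0.10 e less charge, signs aside, at the transition state, acetonitrile in the conductor-like model lowers the barrier in 31, raises it in 33 and leaves it about the same in 36: this step belongs to the 36 with about the same barrier; in SMD acetonitrile leaves this step's barrier about the same. On the same geometries the more reliable ωB97M-V/def2-TZVP gives this step a gas-phase barrier of 30.6 kcal/mol.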